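Take nothing on trust but the drawing: `O=c1o[cH:1][cH:4][cH:6][cH:7]1.C[Si](C)(C)O[CH:5]=[CH2:8]>>C[Si](C)(C)O[C@@H:5]1[C@@H:1]2OC(=O)[C@@H:7]([CH:6]=[CH:4]2)[CH2:8]1`. What sits on the atoms that react? In the six-membered ring on the left, C1 carries the ring oxygen, and C7 stands next to the carbonyl carbon of the ester group. C4 and C6 lie between them and carry only hydrogen. In the other partner, C5 bears the trimethylsiloxy group, and C8 is a methylene end. Two bonds form, C7-C8 and C1-C5. C8-C5 drops to a single bond, and C6-C4 rises to a double bond.

The step drawn here, read from left to right, is a Diels-Alder reaction of a 2-pyrone with an alkene.

The forecaster reasoned that the siloxy group on C5 should be a strong donor and that C8 should be the nucleophilic end. It mistakenly reasoned that the carbonyl should make C7 the electron-poor terminus and that C1 should be comparatively electron rich; in this pyrone C1 is the electron-poor terminus and C7 the comparatively electron-rich one. From its mistaken premise the forecaster concluded that C8 should pair with C7 and that C7-C8 would change before C1-C5. The forecaster thought that the groups would be too weak to hold a discrete zwitterion, and it expected the path to run in one stage. The forecaster reasoned that the ring would have to give up part of its delocalization and that the step would be neither fast nor very slow. It expected a central transition state.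

These are claims, and each one needs checking against the calculation. The level is B3LYP-D3(BJ)/def2-SVP in the gas phase and the energies are given in electronic energy, unless something else is named; a barrier is counted from the complex of the two partners. By bond order is meant the Wiberg bond order in the IAO basis, by charge the IAO charge.

How far apart do C7 and C8 stand, and C1 and C5? At 3% of the stretch of the path in which the bonds change the electronic energy at B3LYP-D3(BJ)/def2-SVP in the gas phase is 10.9 kcal/mol above the complex of the two partners, with C7-C8 at 2.62 Å (bond order 0.06), C1-C5 at 2.65 Å (0.05).

And where does the transition state lie? The transition state lies at 49% of the stretch of the path in which the bonds change. The blind forecast that the transition state would be central holds: judged by how far the bond changes have come at the transition state, 42% on average (under 40% early, over 60% late), the transition state is central; the per cent of the stretch says where it lies on the way, which is another measure.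

How high is that saddle point? It carries a barrier in electronic energy above the complex of the two partners at ωB97M-V/def2-TZVP//B3LYP-D3(BJ)/def2-SVP in the gas phase that comes to 29.6 kcal/mol. Beside it stands a barrier in electronic energy above the complex of the two partners at B3LYP-D3(BJ)/def2-SVP in the gas phase that comes to 26.0 kcal/mol. The blind forecast of 19.0 kcal/mol for the barrier in electronic energy above the complex of the two partners at B3LYP-D3(BJ)/def2-SVP in the gas phase came out 7.0 kcal/mol too low.

Do C7-C8 and C1-C5 change together, or one after the other? C7-C8 is half changed at 52% of the stretch of the path in which the bonds change, and C1-C5 is half changed at 56% of that stretch. The blind forecast that C7-C8 would change before C1-C5 along the path stays open: the calculation does not settle it.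

How many stages does the path have? The forecast that the path would run in one stage holds: the path has a single stage.

And what do C7-C8 and C1-C5 look like past the saddle point? At 75% of the stretch of the path in which the bonds change the electronic energy at B3LYP-D3(BJ)/def2-SVP in the gas phase is 13.7 kcal/mol above the complex of the two partners, with C7-C8 at 1.88 Å (bond order 0.78), C1-C5 at 1.94 Å (0.71).

The point at 75% of that stretch is not the path's end: its energy stands 29.9 kcal/mol above the minimum at the product end of the path. The calculation gives a reaction energy in electronic energy between the minima at the two ends of the path at B3LYP-D3(BJ)/def2-SVP in the gas phase that comes to -16.2 kcal/mol.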